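The two reactants, drawn with labels on the reacting atoms, are `C/[CH:9]=[CH:3]\O` and `C[C:2](C)=[NH:4]`. In the enol, C9 bears a methyl group and a hydrogen, and its neighbour C3 bears the hydroxyl group and a hydrogen. In the imine, C2 bears two methyl groups, and N4 bears one hydrogen. Two new bonds are needed to join the molecules into one: C2-C9 forms, and N4-C3 forms. The four labelled atoms make up a ring of four atoms, at the saddle point and in the product alike. In the product C3-C9 drops to a single bond, and C2-N4 drops to a single bond.

The data set holds two channels from these reactants, and both change the same four bonds. They go by their product sides. Channel 2 gives `C[C@@H:9]1[C@H:3](O)[NH:4][C:2]1(C)C`, drawn with a defined relative configuration at C9 and C3. Channel 1 gives `CC1C(O)NC1(C)C`, the same ring and the same substituents, drawn without stereo marks. The two channels make and break the same bonds, and this unmarked drawing does not tell whether their products differ. The reaction gives both enantiomers, and the hand drawn cannot explain any gap between the channels' numbers.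

A forecaster who saw only the structures had to rank the two. The forecaster reasoned that the channels should differ only in how the methyl group on C9 and the hydroxyl group on C3 come to stand relative to each other on the small ring, though the drawings do not establish such a difference. It reasoned that the arrangement with the two groups on opposite sides of the ring should be the more comfortable one, and that the transition state should feel some of that relief. The forecaster mistakenly assumed that the product drawn with defined configuration is this arrangement; in fact that drawing has the two groups on the same side of the ring. The forecaster expected that channel 2 would have the lower barrier. The gap was expected to be small, since the forecaster thought the substituents small.

Before any energy, the convention: unless something else is named, an energy here is an electronic energy at B3LYP-D3/TZVP in the gas phase, and a barrier is counted from the separate reactants, each as the data set optimised it on its own. The energies are the RGD1 data set's own, at B3LYP-D3/TZVP; the set assigned each saddle point to its reaction with a trained classifier and reports no path followed from any of them at a DFT level; bond orders and charges are ours, at B3LYP-D3(BJ)/def2-SVP on the data set's geometries.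

On the two product sides the calculation gives this comparison: the reaction energy in electronic energy at B3LYP-D3/TZVP in the gas phase (between the molecules of the two sides, each as the data set optimised it on its own) on channel 1, -7.5 kcal/mol, and that on channel 2, -7.5 kcal/mol, are about the same. For the transition states a word on the analysis is needed: the bond orders are of Wiberg's kind, in the IAO basis and the charges are IAO charges, at B3LYP-D3(BJ)/def2-SVP on the data set's geometries. As to their position, the transition state is early in both channels. Several descriptors do not separate the two saddle points: the two channels are about the same in the mean share of their change in bond order that the two forming bonds have made, the charge on C3, the charge on C2 and the synchronicity, all at the transition state.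

For the barriers the calculation finds that the barrier in electronic energy at B3LYP-D3/TZVP in the gas phase (above the separate reactants, each as the data set optimised it on its own) of channel 2 lies 1.3 kcal/mol above that of channel 1. Within what the data set covers, the saddle point of channel 1 is favoured over that of channel 2, of the channels that the data set holds from this reactant; this does not show a choice between products. On the ranking: the blind forecast that channel 2 would have the lower barrier does not hold: the barrier in electronic energy at B3LYP-D3/TZVP in the gas phase (above the separate reactants, each as the data set optimised it on its own) on channel 1, 57.5 kcal/mol, is lower than that on channel 2, 58.8 kcal/mol. On the size of the gap: the blind forecast of 1.5 kcal/mol for the gap by which channel 2 would lie below the other, both barriers taken in electronic energy at B3LYP-D3/TZVP in the gas phase (above the separate reactants, each as the data set optimised it on its own), came out 2.8 kcal/mol too large.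

What remains to tell the saddle points apart are the charges on two ring atoms. At the methyl-bearing enol carbon, the charge on C9 at the transition state of channel 2, -0.36 e, is more negative than that at the transition state of channel 1, -0.31 e. At the imine nitrogen, the charge on N4 at the transition state of channel 1, -0.66 e, is more negative than that at the transition state of channel 2, -0.62 e. Which of these charges goes along with the barrier?

In this pair the lower barrier in electronic energy at B3LYP-D3/TZVP in the gas phase goes with the more negative charge on N4 at the transition state.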